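Which bonds have to be made and broken in `C[N:7]=[N+:2]=[N-:9].CCS(=O)(=O)[C:6]#[N:1]>>CCS(=O)(=O)[c:6]1[n:7](C)[n:2][n:9][n:1]1`, and what does the calculation say of this step's barrier and of a next step of its class?

N7-C6 and N9-N1 have to be made, and no bond has to be broken. As drawn, from left to right, this step is a 1,3-dipolar cycloaddition of an organic azide to a cyano group.

The azide is methyl azide, `C[N:7]=[N+:2]=[N-:9]`: a chain of three nitrogens in which N7 carries the methyl group and is double-bonded to N2, the central atom with the formal positive charge, and N2 is double-bonded to N9, the terminal atom with the formal negative charge. The other molecule, `CCS(=O)(=O)[C:6]#[N:1]`, is ethanesulfonyl cyanide. Its C6 is triple-bonded to N1 and singly bonded to the sulfur of the ethylsulfonyl group. N7 attaches to the carbon C6, and the terminal N9 attaches to N1. The product `CCS(=O)(=O)[c:6]1[n:1][n:9][n:2][n:7]1C` is a tetrazole: a new five-membered ring of one carbon and four nitrogens, in which C6 bears the ethylsulfonyl group and N7 bears the methyl group. The drawn triple bond C6-N1 and the drawn double bonds N7-N2 and N2-N9 are now ring bonds.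

Geometries from B3LYP-D3(BJ)/def2-SVP; on them electronic energies in the gas phase, barriers from the separated molecules. +6.9 kcal/mol: by so much this step's barrier moves from B3LYP-D3(BJ)/def2-SVP, 6.2 kcal/mol, to B3LYP-D3(BJ)/def2-TZVP, 13.1 kcal/mol. Over 31 steps of the class, computed alike, that change has a median of +5.4 kcal/mol; its middle eight tenths run from +4.5 kcal/mol to +7.5 kcal/mol: this step lies inside that span. For a next step computed alike, put the B3LYP-D3(BJ)/def2-TZVP barrier at the B3LYP-D3(BJ)/def2-SVP barrier plus the class's median, allowance 2.1 kcal/mol: eight of ten or more of the counted steps lay inside. If nothing is added, this step's barrier at B3LYP-D3(BJ)/def2-SVP is 6.9 kcal/mol off the one at B3LYP-D3(BJ)/def2-TZVP; with the median added the sum reads 11.6 kcal/mol and misses by 1.5 kcal/mol: within the allowance. The 31 steps counted include this step.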